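What barrier, which lengths of the two forming bonds and which position of the transition state belong to the step `C/[CH:6]=[CH:2]\[CH:8]=[CH2:7].FC(F)(F)c1cccc([CH:4]=[O:9])c1>>C[C@H:6]1[CH:2]=[CH:8][CH2:7][C@H:4](c2cccc(C(F)(F)F)c2)[O:9]1`?

The forecaster reasoned that the diene would have to reach its cisoid form and that the cis methyl group would make this costly. It reasoned that the methyl group would be pushed toward the inner hydrogen on C7. The step drawn here, read from left to right, is a hetero-Diels-Alder reaction of a diene with a heterodienophile. Partner A is `[CH2:7]=[CH:8]/[CH:2]=[CH:6]\C`, which bears C2, C6, C7 and C8, and partner B is `[O:9]=[CH:4]c1cccc(C(F)(F)F)c1`, which bears C4 and O9.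

Read from the structures, two bonds must form. C7-C4 forms between the methylene end of partner A and the carbonyl carbon of partner B. C6-O9 forms between the methyl-bearing end of partner A and the carbonyl oxygen. In partner A, C7-C8 drops to a single bond and so does C2-C6, while C8-C2 rises to a double bond. In partner B, C4-O9 drops to a single bond. The product is a six-membered ring of five carbons and one oxygen, with the methyl group on C6 and, on C4, an aryl ring that bears the trifluoromethyl group at its meta position.

The forecaster argued that the polarised carbonyl group would make the two new bonds form unevenly. It reasoned that density would flow from the diene end at C7 toward the carbonyl carbon C4, so C7-C4 should be the more advanced bond. C6-O9 should lag at the methyl-bearing end and should stay clearly longer. The forecaster judged that the trifluoromethyl group would make the carbonyl carbon more electrophilic and would lower the barrier somewhat. It reasoned that the strength of the carbonyl bond and the cost of the cis methyl group would still keep that barrier up. The forecaster concluded that the transition state would be central, since it expected neither new bond to stand at either extreme.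

How high is the climb? Unless something else is named, an energy here is an electronic energy at ωB97M-V/def2-TZVP on geometries from B3LYP-D3(BJ)/def2-SVP in the gas phase and a barrier is counted from the separated molecules. In the calculation, with the saddle point and the minima on both sides kept as optimised at B3LYP-D3(BJ)/def2-SVP, the barrier in electronic energy above the separated molecules in the gas phase comes to 21.3 kcal/mol at B3LYP-D3(BJ)/def2-SVP, 20.9 kcal/mol at B3LYP-D3(BJ)/6-31G(d), 25.2 kcal/mol at M06-2X/6-311+G(d,p), 23.6 kcal/mol at M06-2X/6-31G(d) and 26.9 kcal/mol at ωB97M-V/def2-TZVP. The blind forecast of 29.0 kcal/mol for the barrier in electronic energy above the separated molecules at ωB97M-V/def2-TZVP//B3LYP-D3(BJ)/def2-SVP in the gas phase came out 2.1 kcal/mol too high. Over the whole step the calculation has a reaction energy of -26.6 kcal/mol between the separate, relaxed molecules of the two sides, in electronic energy at ωB97M-V/def2-TZVP//B3LYP-D3(BJ)/def2-SVP in the gas phase.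

Where the energy goes at the saddle point is the next question. Reaching it costs distortion in both partners: the electronic distortion energy of partner B at B3LYP-D3(BJ)/def2-SVP in the gas phase, 11.9 kcal/mol, is smaller than that of partner A, 33.1 kcal/mol. Against this distortion the saddle point has an electronic interaction energy of -23.6 kcal/mol between the two distorted partners at the transition state at B3LYP-D3(BJ)/def2-SVP in the gas phase. Among the frontier orbitals, the calculation places the HOMO of partner A at -6.3 eV at B3LYP-D3(BJ)/def2-SVP and the LUMO of partner B at -2.3 eV at B3LYP-D3(BJ)/def2-SVP. The gap from the HOMO of partner A to the LUMO of partner B at B3LYP-D3(BJ)/def2-SVP, 4.0 eV, is smaller than the gap from the HOMO of partner B to the LUMO of partner A at B3LYP-D3(BJ)/def2-SVP, 6.7 eV.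

Now the geometry of the saddle point, bond by bond. The carbon-carbon bond comes in with a C7-C4 distance of 2.10 Å at the transition state. The forecast of 2.04 Å for C7-C4 came out 0.06 Å too short, which counts as a hit. The carbon-oxygen bond has a C6-O9 distance of 1.99 Å. The forecast of 2.32 Å for C6-O9 came out 0.33 Å too long. The ring, once closed, has a C7-C4 distance of 1.53 Å at the product end of the path and a C6-O9 distance of 1.42 Å.

The question of position remains. Bond orders are Wiberg bond orders in the IAO basis, at B3LYP-D3(BJ)/def2-SVP. The saddle point carries a bond order of 0.43 for C7-C4 at the transition state and a bond order of 0.37 for C6-O9. The carbonyl group stands at a bond order of 1.41 for C4-O9. In the diene chain, the calculation shows a bond order of 1.46 for C8-C2, a bond order of 1.39 for C7-C8 and a bond order of 1.38 for C2-C6. C7-C4 stands at 44% of its change in bond order, and C6-O9 stands at 39% of its change in bond order. On average the two forming bonds stand at 42% of their change in bond order. The blind forecast that the transition state would be central holds: the transition state is central.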